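In `C[C:5](=[O:1])[CH:7]=[C:9]=[O:4].FC(F)(F)[C:8]#[C:3]C(F)(F)F>>C[c:5]1[o:1][c:8](C(F)(F)F)[c:3](C(F)(F)F)[c:9](=[O:4])[cH:7]1`, C5 bears a methyl group and a double bond to O1, C7 bears one hydrogen and links C5 to the ketene carbon C9, and C9 carries O4. Each alkyne carbon, C8 and C3, bears a trifluoromethyl group. Two bonds form, O1-C8 and C9-C3. The product is a six-membered ring with one ring oxygen and a ketone.

The step drawn here, read from left to right, is a [4+2] cycloaddition of an alpha-oxoketene with an alkyne to a 4H-pyran-4-one.

From the structures one would expect the two trifluoromethyl groups to make the alkyne a poorer donor toward the electrophilic ketene carbon. The forecaster judged the pairing mismatched since the ketene was itself electron-poor. The linear alkyne would also have to bend at C8 and C3 during the approach, which should push the barrier up. The forecaster thought that the electrophilicity of C9 and the low distortion cost of the oxa-diene would temper that rise. For the whole step, the forecaster expected a release of energy since the alkyne pi bond was weak and the product ring would gain delocalisation. It reasoned that the lost cumulene stabilisation of the ketene would offset some of this, a mistaken premise, since a ketene's cumulated double bonds are a reactive, high-energy feature.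

Barriers are counted from the separated molecules; unless something else is named they are given in electronic energy, in the gas phase, at ωB97M-V/def2-TZVP//B3LYP-D3(BJ)/def2-SVP. The calculation finds a barrier in electronic energy above the separated molecules at ωB97M-V/def2-TZVP//B3LYP-D3(BJ)/def2-SVP in the gas phase that comes to 19.1 kcal/mol. The blind forecast of 27.0 kcal/mol for the barrier in electronic energy above the separated molecules at ωB97M-V/def2-TZVP//B3LYP-D3(BJ)/def2-SVP in the gas phase came out 7.9 kcal/mol too high.

From where is the climb counted? The two molecules also form a complex, a starting point of its own. The same saddle point carries a barrier in electronic energy above the complex of the two partners at ωB97M-V/def2-TZVP//B3LYP-D3(BJ)/def2-SVP in the gas phase that comes to 23.4 kcal/mol. The gap between the two zeros can also be read on the method used for the geometries. Counted from the complex of the two partners the barrier in electronic energy at B3LYP-D3(BJ)/def2-SVP in the gas phase is 6.7 kcal/mol higher than counted from the separated molecules. Keep basis-set superposition in mind: with a double-zeta basis, partners that sit close use each other's basis functions, so the complex and the saddle point both come out a few kcal/mol too low relative to the separated molecules.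

Next comes the method itself, on unchanged geometries. On the geometries optimised at B3LYP-D3(BJ)/def2-SVP, the saddle point's and those of the minima on both sides, the barrier in electronic energy above the separated molecules in the gas phase comes to 12.1 kcal/mol at B3LYP-D3(BJ)/def2-SVP, 11.8 kcal/mol at PBE0-D3(BJ)/def2-SVP, 15.9 kcal/mol at PBE0-D3(BJ)/def2-TZVP, 17.1 kcal/mol at ωB97X-D/def2-SVP and 19.1 kcal/mol at ωB97M-V/def2-TZVP. Each entry can be set against the starting value. In electronic energy in the gas phase, the change from B3LYP-D3(BJ)/def2-SVP to PBE0-D3(BJ)/def2-SVP//B3LYP-D3(BJ)/def2-SVP moves the barrier, counted from the separated molecules, by 0.3 kcal/mol, which counts as about the same. In electronic energy in the gas phase, the change from B3LYP-D3(BJ)/def2-SVP to PBE0-D3(BJ)/def2-TZVP//B3LYP-D3(BJ)/def2-SVP raises the barrier, counted from the separated molecules, by 3.8 kcal/mol. In electronic energy in the gas phase, the change from B3LYP-D3(BJ)/def2-SVP to ωB97X-D/def2-SVP//B3LYP-D3(BJ)/def2-SVP raises the barrier, counted from the separated molecules, by 5.0 kcal/mol.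

Continuum solvent enters last. Going from the gas phase to a conductor-like polarizable continuum model of toluene at B3LYP-D3(BJ)/def2-SVP, in electronic energy, moves the barrier, counted from the separated molecules, by 0.7 kcal/mol, which counts as about the same. Going from the gas phase to a conductor-like polarizable continuum model of acetonitrile at B3LYP-D3(BJ)/def2-SVP, in electronic energy, raises the barrier, counted from the separated molecules, by 1.3 kcal/mol. Going from the gas phase to the SMD (solvation model based on density) continuum model of acetonitrile at B3LYP-D3(BJ)/def2-SVP, in electronic energy, moves the barrier, counted from the separated molecules, by 0.8 kcal/mol, which counts as about the same.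

What remains is where the step leads. The path closes with a reaction energy of -53.2 kcal/mol in electronic energy between the minima at the two ends of the path at ωB97M-V/def2-TZVP//B3LYP-D3(BJ)/def2-SVP in the gas phase. The step as a whole has a reaction energy of -57.5 kcal/mol in electronic energy between the separate, relaxed molecules of the two sides at ωB97M-V/def2-TZVP//B3LYP-D3(BJ)/def2-SVP in the gas phase. The blind forecast of -58.0 kcal/mol for the reaction energy in electronic energy between the separate, relaxed molecules of the two sides at ωB97M-V/def2-TZVP//B3LYP-D3(BJ)/def2-SVP in the gas phase came out 0.5 kcal/mol too low, which counts as a hit.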